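The groups on the reacting atoms can be read straight off the structures of the reaction as drawn, `COC/[C:3](C)=[S+:4]/[O-:2].CC(=O)[C:7]#[CH:1]>>COC[C@:3]1(C)[S:4][O:2][CH:1]=[C:7]1C(C)=O`.

The step drawn here, read from left to right, is a 1,3-dipolar cycloaddition of a sulfine (a thiocarbonyl oxide) to an alkyne.

In the sulfine, C3 carries a methyl group and a methoxymethyl group, and it is doubly bonded to S4. The ether oxygen of the methoxymethyl group stands one carbon away from C3. S4 carries a formal positive charge and is singly bonded to O2, which carries a formal negative charge. C3, S4 and O2 thus make up a chain of three atoms, with C3 and O2 at its ends. The alkyne is terminal: C1 bears one hydrogen, while C7 bears an acetyl group, whose carbonyl carbon stands directly on C7. C7 and C1 are joined by a triple bond, and they are the two atoms that meet the ends of the chain.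

Two bonds form. C3-C7 joins the sulfine carbon to the alkyne carbon that bears the acetyl group, and O2-C1 joins the sulfine oxygen to the alkyne carbon that bears the hydrogen. In the same step C3-S4 drops to a single bond and C7-C1 drops to a double bond. The link between S4 and O2 is drawn as a single bond on both sides of the arrow. At the saddle point the reacting atoms C3, S4, O2, C1 and C7 form a ring of five atoms. The methyl, methoxymethyl and acetyl groups keep all their bonds as drawn.

New in the product is a neutral ring closed through C3, S4, O2, C1 and C7. C3 now bears four single bonds and is drawn with a defined configuration, S4 bears no formal charge, and O2 bridges S4 and C1.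

Counted from the separated molecules; in this class two molecules meet at the saddle point; all at B3LYP-D3(BJ)/def2-SVP, geometries and harmonic frequencies too, as ideal gases at 298.15 K and 1 atm each. Added here are the changes in zero-point energy and thermal enthalpy and the entropy term, which is minus the temperature times the change in entropy. The barrier goes from 3.6 kcal/mol in electronic energy to 18.6 kcal/mol in free energy: by +15.0 kcal/mol. Two molecules become one unit at the saddle point, so free motion turns into vibration: the entropy term alone comes to +14.6 kcal/mol. 615 reactions counted for the class: a median correction of +13.8 kcal/mol, four in five between +12.6 kcal/mol and +15.3 kcal/mol; here it lies inside that range. For a further reaction of the class: its electronic barrier plus 13.8 kcal/mol, margin 1.5 kcal/mol: enough in at least four of five counted reactions. Here: 17.4 kcal/mol by the sum, 18.6 kcal/mol by the calculation: 1.2 kcal/mol apart, inside the margin. The def2-SVP basis is too small for the bonds of oxidised sulfur. B3LYP-D3(BJ)/def2-SVP puts this step's electronic barrier too low: on the same geometries ωB97M-V/def2-TZVP gives 17.2 kcal/mol.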